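`[H]/N=C(\[C:4](C)=[O:8])[CH:13](C)[NH2:9]>>[H]/N=C([CH:4](C)[OH:8])/[C:13](C)=[N:9]/[H]` and `N[C:10](C[O:3][CH:14]=O)=[O:7]>>N[C@@:10]1([O:7][CH:14]=O)C[O:3]1` are the first reaction and the second reaction of the case discussed here. Do two barriers keep their order, and their distance from one another, on the way from electronic energy to free energy?

The first reaction starts from `[H]/N=C(\[C:4](C)=[O:8])[CH:13](C)[NH2:9]`, an open chain whose central carbon is an unlabelled imine carbon. On one side of that carbon stands an acetyl group, made of the carbonyl carbon C4, its oxygen O8 and a methyl group. On the other side stands C13, which bears a methyl group, the hydrogen H13 and an amino group. The nitrogen of that amino group is N9, and one of its hydrogens is H9. Two bonds form and two break. C4-H13 forms and C13-H13 breaks; H13 thereby passes from the amine-bearing carbon to the carbonyl carbon. O8-H9 forms and N9-H9 breaks; H9 thereby passes from nitrogen to oxygen. C13-N9 rises to a double bond, and C4-O8 drops to a single bond. The product is `[H]/N=C([CH:4](C)[OH:8])/[C:13](C)=[N:9]/[H]`. It has a hydroxyl group on C4 where the ketone stood, and a second imine at C13 where the amine stood. The central imine is drawn on both sides of the arrow. At the transition state the reacting atoms form a ring of six atoms: C4, O8, H9, N9, C13 and H13.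

The second reaction starts from `N[C:10](C[O:3][CH:14]=O)=[O:7]`. This molecule is a primary amide at one end and a formate ester at the other. C10 is the amide carbon, bearing an amino group and the carbonyl oxygen O7. A methylene group links C10 to the ester oxygen O3, and O3 carries the formyl group whose carbon is C14. C10-O3 forms and O7-C14 forms, while O3-C14 breaks. C10-O7 drops to a single bond. The formyl group thereby passes from O3 to O7, and O3 turns to the former amide carbon. The product is `N[C@@:10]1([O:7][CH:14]=O)C[O:3]1`. It holds a three-membered ring of two carbons and one oxygen, which the starting ester does not have. C10 now bears four single bonds: to the amino group, to the methylene carbon, to O3 and to O7. At the transition state the reacting atoms form a ring of four atoms: C10, O3, C14 and O7.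

Read side by side, the drawings show some common ground. In each reaction a carbonyl group is drawn with a double bond at the start and with a single carbon-oxygen bond at the end. In each, the carbonyl oxygen takes up a group that another heteroatom of the same molecule gives away. In each, the reacting atoms close a ring at the transition state. The drawings also show where the two part company. The ring at the transition state counts six atoms in one case and four in the other. Two hydrogen atoms change places in one case, and a whole formyl group does in the other. One product is an open chain, the other holds a ring. Nitrogen is among the named atoms in one case and is a bystander in the other. The two differ in much else besides. As to the kinds of atoms involved, in the first reaction a hydrogen is among the atoms whose bonds form or break, in the second reaction none is; both start from one molecule and end as one.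

Each barrier is counted from the minimum at the reactant end of the path; all stand at ωB97M-V/def2-TZVP on geometries from B3LYP-D3(BJ)/def2-SVP in the gas phase. Zero-point and thermal terms come from the frequencies at B3LYP-D3(BJ)/def2-SVP, at 298.15 K.

The first reaction's barrier in kcal/mol: electronic energy 58.8; with zero-point energy 54.7; enthalpy 54.3; free energy (harmonic, 1 atm) 55.6; free energy (low modes after Grimme, 1 M) 55.2. The second reaction's barrier in kcal/mol: electronic energy 58.6; with zero-point energy 57.3; enthalpy 56.7; free energy (harmonic, 1 atm) 58.3; free energy (low modes after Grimme, 1 M) 57.9.

What does the zero-point term do to each barrier? Zero-point energy shifts the first reaction's barrier by -4.1 kcal/mol and the second reaction's by -1.3 kcal/mol; 2.8 kcal/mol lies between the two steps, and the lower one is the first reaction's. Next comes the passage from enthalpy to free energy: from enthalpy to free energy (harmonic, 1 atm) the first reaction's barrier shifts by +1.3 kcal/mol and the second's by +1.6 kcal/mol: the two steps are about the same. How do the two zero-point steps stand among other computed reactions of their own kinds? For the hydrogen-shifting case, -4.1 kcal/mol is the first reaction's zero-point step; the 2,900 computed reactions from one molecule with a hydrogen among the atoms whose bonds form or break have a median of -3.7 kcal/mol, with the first tenth at -5.5 kcal/mol and the last at -2.6 kcal/mol: it lies between the two tenths. For its partner, the second reaction's zero-point step, -1.3 kcal/mol, lies between the first and the last tenth of the 4,051 computed reactions from one molecule with no hydrogen among the atoms whose bonds form or break: median -1.8 kcal/mol, first and last tenth -3.3 kcal/mol and -0.8 kcal/mol.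

A move of the standard state from 1 atm to 1 M changes neither free-energy barrier: one species goes in and one saddle point comes out in each reaction. The opening question can now be taken up: in electronic energy the two barriers lie within 1.0 kcal/mol of each other; in free energy (low modes after Grimme, 1 M) the second reaction's is the higher by 2.7 kcal/mol. What do other computed reactions, set side by side in the same way, show for the zero-point steps? As in 81 of 100 pairs of this kind, the reaction with a hydrogen among the atoms whose bonds form or break has the lower zero-point step.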